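`O=[C:2]=[C:3](Cl)Cl.ClC(Cl)=[C:8]=[O:7]`

Both reactants are the same cumulene, `O=C=C(Cl)Cl`: an oxygen on a central carbon, and a terminal carbon that bears two chlorine atoms. In one molecule the reacting atoms are the central C2 and the dichloro-substituted C3; in the other they are the central C8 and its oxygen O7. The bonds C3-C8 and C2-O7 form, and the product `O=[C:2]1[O:7][C:8](=C(Cl)Cl)[C:3]1(Cl)Cl` is a four-membered lactone with a dichloromethylene group left outside the ring on C8. In the drawn product C3-C2 drops to a single bond, and C8-O7 drops to a single bond.

From the structures alone, the forecaster reasoned that the chlorines on the attacking carbon would pull electron density away and dampen its nucleophilicity, which should make the climb costly. It reasoned that the same chlorines would make the central carbons better targets, so that part of the cost should be recovered. For the reaction energy, the forecaster argued that trading two cumulated double bonds for two single bonds should release energy. The forecaster thought that the small ring, the packed chlorines and the lost conjugation of the chlorine lone pairs would take back a share of that release.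

A convention comes before any energy: energies are given in electronic energy at ωB97M-V/def2-TZVP//B3LYP-D3(BJ)/def2-SVP in the gas phase, unless something else is named, and a barrier is counted from the separated molecules. For the saddle point the calculation gives a barrier of 20.0 kcal/mol in electronic energy above the separated molecules at ωB97M-V/def2-TZVP//B3LYP-D3(BJ)/def2-SVP in the gas phase. On the height of the climb, the blind forecast of 27.0 kcal/mol for the barrier in electronic energy above the separated molecules at ωB97M-V/def2-TZVP//B3LYP-D3(BJ)/def2-SVP in the gas phase was 7.0 kcal/mol too high. The lactone lies at a reaction energy of -44.2 kcal/mol in electronic energy between the separate, relaxed molecules of the two sides at ωB97M-V/def2-TZVP//B3LYP-D3(BJ)/def2-SVP in the gas phase. The blind forecast of -14.0 kcal/mol for the reaction energy in electronic energy between the separate, relaxed molecules of the two sides at ωB97M-V/def2-TZVP//B3LYP-D3(BJ)/def2-SVP in the gas phase was 30.2 kcal/mol too high.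

The same saddle point can be counted from another zero. The two molecules form a complex on their way to reaction, and from there the calculation finds a barrier of 23.9 kcal/mol in electronic energy above the complex of the two partners at ωB97M-V/def2-TZVP//B3LYP-D3(BJ)/def2-SVP in the gas phase.

The level of theory is the next thing to vary while the geometries stay fixed: on the geometries optimised at B3LYP-D3(BJ)/def2-SVP, the saddle point's and those of the minima on both sides, the barrier in electronic energy above the separated molecules in the gas phase comes to 16.8 kcal/mol at B3LYP-D3(BJ)/def2-SVP, 24.0 kcal/mol at B3LYP/6-31G(d), 16.9 kcal/mol at B3LYP-D3(BJ)/6-31G(d), 19.4 kcal/mol at B3LYP-D3(BJ)/def2-TZVP and 20.0 kcal/mol at ωB97M-V/def2-TZVP. Against the level of the geometries, going from B3LYP-D3(BJ)/def2-SVP to B3LYP/6-31G(d)//B3LYP-D3(BJ)/def2-SVP, in electronic energy in the gas phase, raises the barrier, counted from the separated molecules, by 7.2 kcal/mol. With the triple-zeta basis, going from B3LYP-D3(BJ)/def2-SVP to B3LYP-D3(BJ)/def2-TZVP//B3LYP-D3(BJ)/def2-SVP, in electronic energy in the gas phase, raises the barrier, counted from the separated molecules, by 2.6 kcal/mol.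

The medium comes last. For the polar solvent, going from the gas phase to the SMD (solvation model based on density) continuum model of acetonitrile at B3LYP-D3(BJ)/def2-SVP, in electronic energy, lowers the barrier, counted from the separated molecules, by 3.6 kcal/mol. For the other solvent, going from the gas phase to the SMD (solvation model based on density) continuum model of toluene at B3LYP-D3(BJ)/def2-SVP, in electronic energy, lowers the barrier, counted from the separated molecules, by 1.4 kcal/mol.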